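`N#C[C:8]1=[CH:9][C@@H:10]2[CH:3]=[C:7](c3ccccc3)[C@H:2]1[CH2:5][CH2:1]2`

How far does the barrier of this step differ from one level of theory to the next?

The bonds C10-C1 and C2-C5 are the two that have to break in `N#C[C:8]1=[CH:9][C@@H:10]2[CH:3]=[C:7](c3ccccc3)[C@H:2]1[CH2:5][CH2:1]2>>N#C[c:8]1[cH:2][c:7](-c2ccccc2)[cH:3][cH:10][cH:9]1.[CH2:5]=[CH2:1]`. No new pair of atoms is joined in this step. Atoms C2 and C10 are the bridgeheads of the reactant, and C5 and C1 form the two-carbon bridge between them. Once both bonds are gone, that bridge leaves as `[CH2:5]=[CH2:1]`, and C5-C1 rises to a double bond. The other two bridges remain: C8 and C9 on one side, with the cyano group on C8, and C3 and C7 on the other, with the phenyl group on C7. Those four atoms and the two bridgeheads make up a six-membered ring, and that ring remains as the arene `N#Cc1cccc(-c2ccccc2)c1`. As drawn, from left to right, this step is a retro-Diels-Alder loss of an alkene from a bicyclooctadiene to an arene.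

The geometries of the saddle point and of the minima on both sides were optimised at B3LYP-D3(BJ)/def2-SVP in the gas phase, and every other level here is a single point on those geometries. Two things are open. How high does the saddle point stand above the reactant at each level? And how does the energy of the whole step read at each level? For all that comes next, read every energy as electronic energy at B3LYP-D3(BJ)/def2-SVP in the gas phase unless the sentence names something else, and every barrier as measured from the reactant at its lowest located minimum.

Take the shifts from the geometry's own level, one at a time, beginning with a change of basis set alone. Set against B3LYP-D3(BJ)/def2-SVP, B3LYP-D3(BJ)/def2-TZVP//B3LYP-D3(BJ)/def2-SVP lowers the barrier, counted from the reactant at its lowest located minimum, by 2.7 kcal/mol, both in electronic energy in the gas phase. Next comes a pair of levels with one functional in common and two different basis sets. Set against B3LYP-D3(BJ)/def2-SVP, M06-2X/6-311+G(d,p)//B3LYP-D3(BJ)/def2-SVP raises the barrier, counted from the reactant at its lowest located minimum, by 3.4 kcal/mol, both in electronic energy in the gas phase. For the other of the pair, set against B3LYP-D3(BJ)/def2-SVP, M06-2X/6-31G(d)//B3LYP-D3(BJ)/def2-SVP raises the barrier, counted from the reactant at its lowest located minimum, by 5.3 kcal/mol, both in electronic energy in the gas phase. Two other levels remain, each with the basis set of the first shift. On the first of them, set against B3LYP-D3(BJ)/def2-SVP, PBE0-D3(BJ)/def2-TZVP//B3LYP-D3(BJ)/def2-SVP raises the barrier, counted from the reactant at its lowest located minimum, by 4.0 kcal/mol, both in electronic energy in the gas phase. On the second, set against B3LYP-D3(BJ)/def2-SVP, ωB97X-D/def2-TZVP//B3LYP-D3(BJ)/def2-SVP raises the barrier, counted from the reactant at its lowest located minimum, by 6.3 kcal/mol, both in electronic energy in the gas phase.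

With the shifts in hand, we can turn to the barriers themselves, in the same order of levels. Level after level on the same structures (the saddle point and the minima on both sides, from B3LYP-D3(BJ)/def2-SVP), the barrier in electronic energy above the reactant at its lowest located minimum in the gas phase reads 30.0 kcal/mol at B3LYP-D3(BJ)/def2-SVP, 27.3 kcal/mol at B3LYP-D3(BJ)/def2-TZVP, 33.4 kcal/mol at M06-2X/6-311+G(d,p), 35.3 kcal/mol at M06-2X/6-31G(d), 34.0 kcal/mol at PBE0-D3(BJ)/def2-TZVP and 36.3 kcal/mol at ωB97X-D/def2-TZVP.

Now the energy of the whole step, from the reactant to the two products, in the same order. The level of the geometries itself comes to a 1.5 kcal/mol reaction energy at B3LYP-D3(BJ)/def2-SVP in the gas phase, in electronic energy, between the separate, relaxed molecules of the two sides. The first single point shows a -4.8 kcal/mol reaction energy at B3LYP-D3(BJ)/def2-TZVP//B3LYP-D3(BJ)/def2-SVP in the gas phase, in electronic energy, between the separate, relaxed molecules of the two sides. The pair that shares a functional has a 3.4 kcal/mol reaction energy at M06-2X/6-311+G(d,p)//B3LYP-D3(BJ)/def2-SVP in the gas phase, in electronic energy, between the separate, relaxed molecules of the two sides and a 6.3 kcal/mol reaction energy at M06-2X/6-31G(d)//B3LYP-D3(BJ)/def2-SVP in the gas phase, in electronic energy, between the separate, relaxed molecules of the two sides. The two remaining levels show a 6.9 kcal/mol reaction energy at PBE0-D3(BJ)/def2-TZVP//B3LYP-D3(BJ)/def2-SVP in the gas phase, in electronic energy, between the separate, relaxed molecules of the two sides and a 2.5 kcal/mol reaction energy at ωB97X-D/def2-TZVP//B3LYP-D3(BJ)/def2-SVP in the gas phase, in electronic energy, between the separate, relaxed molecules of the two sides.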